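The reactant `[H]/[N:10]=[C:3](\[O:6][CH:9]=[O:7])[CH:2]=[O:1]` is an open chain. C3 is doubly bonded to N10, which carries a hydrogen. C3 also bears a formyl group, made of C2 and O1, and is linked through O6 to a formate group, made of C9 and O7. The product `[O:7]1[NH:10][C@@H:2]2[O:1][C@H:9]1[O+:6]=[C-:3]2` is a bridged bicycle in which C3 is drawn with a negative charge and O6 with a positive one.

Which bonds must change to get from one to the other? N10-C2 forms, C9-O1 forms and N10-O7 forms, while N10-C3 breaks. Nitrogen thus leaves C3 and ends bonded to the neighbouring carbon and to the formate oxygen. The carbonyl bonds C2-O1 and C9-O7 each drop to a single bond, and C3-O6 rises to a double bond.

What would one expect from the structures alone? The forecaster reasoned that nothing in the reactant eases this change, since nitrogen would have to give up its double bond while taking on two single bonds. It reasoned that the product is a charge-separated cage, so the barrier should stand above that of ordinary ring closures.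

On the sequence, the forecaster pictured the move of nitrogen from C3 to C2 as a shift between adjacent carbons that could start once C2 pyramidalizes. It thought that the closure of O7 onto N10 should wait until the formate arm swings round and nitrogen is freed of its double bond. It therefore expected N10-C2 to form before N10-O7.

The forecaster judged the product to be high in energy and compact, so the transition state should come late. It expected a single saddle with the bond changes spread over two stages.

Some conventions are needed to follow the path: the level is B3LYP-D3(BJ)/def2-SVP in the gas phase and the energies are given in electronic energy, unless something else is named; a barrier is counted from the minimum at the reactant end of the path. Further, the bond orders are of Wiberg's kind, in the IAO basis and the charges are IAO charges.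

Where do the four reacting contacts stand at the start of the stretch? The calculation finds that at 1% of the stretch of the path in which the bonds change the electronic energy at B3LYP-D3(BJ)/def2-SVP in the gas phase is 45.4 kcal/mol above the minimum at the reactant end of the path, with N10-C2 at 2.25 Å (bond order 0.06), C9-O1 at 2.14 Å (0.12), N10-O7 at 2.29 Å (0.05), N10-C3 at 1.27 Å (1.86).

How high is the top of the path? The calculation gives a 119.6 kcal/mol barrier in electronic energy above the minimum at the reactant end of the path at B3LYP-D3(BJ)/def2-SVP in the gas phase. A second level on the same geometries gives a 110.4 kcal/mol barrier in electronic energy above the minimum at the reactant end of the path at ωB97M-V/def2-TZVP//B3LYP-D3(BJ)/def2-SVP in the gas phase. On the height, the blind forecast of 75.0 kcal/mol for the barrier in electronic energy above the minimum at the reactant end of the path at B3LYP-D3(BJ)/def2-SVP in the gas phase came out 44.6 kcal/mol too low.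

Where along the stretch does that top lie? According to the calculation, the transition state lies at 57% of the stretch of the path in which the bonds change. On its position, the blind forecast that the transition state would be late holds: judged by how far the bond changes have come, the transition state is late.

Which of the two new bonds to nitrogen moves first? In the calculation, N10-O7 reaches half of its change at 30% of the stretch of the path in which the bonds change, whereas N10-C2 reaches half of its change at 58% of that stretch. On the sequence, the blind forecast that N10-C2 would change before N10-O7 along the path does not hold: along the path N10-O7 changes before N10-C2.

What of the other ring closure and the bond that is lost? The calculation finds that along the path C9-O1 changes before N10-C2, and along the path N10-O7 changes before N10-C3.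

Do the changes come in one sweep or in separate phases? On the shape of the path, the blind forecast that the path would run in two stages holds: the path runs in two stages through a single transition state, with no minimum between them.

What remains to look at beyond the saddle is the old bond from nitrogen to C3 beside the three new bonds. There the calculation finds that at 75% of the stretch of the path in which the bonds change the electronic energy at B3LYP-D3(BJ)/def2-SVP in the gas phase is 114.6 kcal/mol above the minimum at the reactant end of the path, with N10-C2 at 1.53 Å (bond order 0.82), C9-O1 at 1.41 Å (0.94), N10-O7 at 1.41 Å (0.98), N10-C3 at 1.61 Å (0.73).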